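`C[C:3](/[CH:6]=[C:4](/c1cccnc1)[CH:5]=[CH2:1])=[C:2]=O`

Start with the bonds: C2-C1 has to be made, and no bond has to be broken outright. Write the reaction out and read it from left to right: `C[C:3](/[CH:6]=[C:4](/c1cccnc1)[CH:5]=[CH2:1])=[C:2]=O>>C[C:3]1=[CH:6][C:4](c2cccnc2)=[CH:5][CH2:1][C:2]1=O`.

As drawn, from left to right, this step is a six-electron ring closure of a dienylketene to a cyclohexa-2,4-dienone.

On the left, C2 is the ketene carbon, double-bonded to C3 and to the oxygen. C3 carries the methyl group and is bonded to C6. C6 is double-bonded to C4, and C4 carries the pyridine ring. C4 is also bonded to C5, and C5 is double-bonded to C1, the methylene end of the chain. Trace that chain and you get C2, C3, C6, C4, C5, C1, so joining its two ends closes a ring. The new ring of the drawn product has six members. On the right, C1 is bonded to C5 and to C2, and C2 is now a ketone carbon with its oxygen still on it. The methyl group stays on C3 and the pyridine ring stays on C4.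

Then look at the double bonds as drawn. C3-C6 rises to a double bond, and C4-C5 rises to a double bond. C2-C3 drops to a single bond, C6-C4 drops to a single bond, and C5-C1 drops to a single bond. Keep your eye on C1 and C2 as we go.

So much for the drawing; now let us walk the path from the reactant end. What follows is electronic energy at B3LYP-D3(BJ)/def2-SVP in the gas phase wherever nothing else is named, with each barrier counted from the minimum at the reactant end of the path. Charges are IAO charges and bond orders are Wiberg bond orders in the IAO basis. Along the path the bonds change in one stage.

Where does the transition state lie? The transition state lies at 38% of the stretch of the path in which the bonds change. How far has the bond change come there? Judged by how far the bond change has come at the transition state, 25% (under 40% early, over 60% late), the transition state is early; the per cent of the stretch says where it lies on the way, which is another measure. How high is the barrier? In the calculation the step has a barrier in electronic energy above the minimum at the reactant end of the path at B3LYP-D3(BJ)/def2-SVP in the gas phase that comes to 6.5 kcal/mol. Beside it stands a barrier in electronic energy above the minimum at the reactant end of the path at ωB97M-V/def2-TZVP//B3LYP-D3(BJ)/def2-SVP in the gas phase that comes to 10.1 kcal/mol.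

Turn to the new bond, C2-C1: at 51% of the stretch of the path in which the bonds change the electronic energy at B3LYP-D3(BJ)/def2-SVP in the gas phase is 4.8 kcal/mol above the minimum at the reactant end of the path, with C2-C1 at 2.10 Å (bond order 0.43). Stay with C2-C1: at 99% of that stretch the energy is -23.6 kcal/mol, with C2-C1 at 1.61 Å (bond order 0.92).

At 99% of that stretch the path is not yet at its end: the energy there lies 9.2 kcal/mol above the minimum at the product end of the path. The calculation gives a reaction energy of -32.8 kcal/mol in electronic energy between the minima at the two ends of the path at B3LYP-D3(BJ)/def2-SVP in the gas phase.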